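`N#C[C@@H:5]1[C:9](=O)[CH:1]=[C:4]1Br`

A four-membered ring holds a carbonyl carbon, C9, between two neighbours: C5, which carries a cyano group and one hydrogen, and C1, which carries one hydrogen and is double-bonded to C4, the carbon with the bromine: `N#C[C@@H:5]1[C:9](=O)[CH:1]=[C:4]1Br>>N#C/[CH:5]=[C:4](/Br)[CH:1]=[C:9]=O`.

As drawn, from left to right, this step is an electrocyclic ring opening of a cyclobutenone to a vinylketene.

Reading the drawing, C9-C5 breaks and the ring is gone. C9-C1 rises to a double bond, C4-C5 rises to a double bond, and C1-C4 drops to a single bond. C9 ends up double-bonded to both C1 and its oxygen, the cyano group stays on C5, and the bromine stays on C4.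

For anyone planning to make and keep this ring, two questions come up. How high is the barrier to opening it, and what is the energy difference between the two sides? A third question goes with them: how much do those numbers differ from one level of theory to the next?

The saddle point and the minima on both sides were optimised at B3LYP-D3(BJ)/def2-SVP, and each further level here is a single point on those structures. What follows is electronic energy at B3LYP-D3(BJ)/def2-SVP in the gas phase wherever nothing else is named, with each barrier counted from the reactant at its lowest located minimum.

On that footing the calculation gives a barrier in electronic energy above the reactant at its lowest located minimum at B3LYP-D3(BJ)/def2-SVP in the gas phase that comes to 19.2 kcal/mol. Beside it stands a reaction energy in electronic energy between the separate, relaxed molecules of the two sides at B3LYP-D3(BJ)/def2-SVP in the gas phase that comes to -11.4 kcal/mol.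

Now the other levels, one at a time, beginning with the two that share the functional of the optimisation. The first keeps the basis set and leaves out the dispersion term. Single points there yield a barrier in electronic energy above the reactant at its lowest located minimum at B3LYP/def2-SVP//B3LYP-D3(BJ)/def2-SVP in the gas phase that comes to 19.8 kcal/mol. For the two sides, the entry is a reaction energy in electronic energy between the separate, relaxed molecules of the two sides at B3LYP/def2-SVP//B3LYP-D3(BJ)/def2-SVP in the gas phase that comes to -11.0 kcal/mol. Put against the starting level, going from B3LYP-D3(BJ)/def2-SVP to B3LYP/def2-SVP//B3LYP-D3(BJ)/def2-SVP, in electronic energy in the gas phase, moves the barrier, counted from the reactant at its lowest located minimum, by 0.6 kcal/mol, which counts as about the same.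

The second keeps the dispersion term and swaps the basis set. This time the opening costs a barrier in electronic energy above the reactant at its lowest located minimum at B3LYP-D3(BJ)/6-31G(d)//B3LYP-D3(BJ)/def2-SVP in the gas phase that comes to 18.9 kcal/mol. The two sides of the step are separated by a reaction energy in electronic energy between the separate, relaxed molecules of the two sides at B3LYP-D3(BJ)/6-31G(d)//B3LYP-D3(BJ)/def2-SVP in the gas phase that comes to -10.2 kcal/mol. Here too, going from B3LYP-D3(BJ)/def2-SVP to B3LYP-D3(BJ)/6-31G(d)//B3LYP-D3(BJ)/def2-SVP, in electronic energy in the gas phase, moves the barrier, counted from the reactant at its lowest located minimum, by 0.3 kcal/mol, which counts as about the same.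

Then come two levels with other functionals and another basis set. For the ring opening, the first of them has a barrier in electronic energy above the reactant at its lowest located minimum at M06-2X/def2-TZVP//B3LYP-D3(BJ)/def2-SVP in the gas phase that comes to 21.9 kcal/mol. Its figure for the two sides is a reaction energy in electronic energy between the separate, relaxed molecules of the two sides at M06-2X/def2-TZVP//B3LYP-D3(BJ)/def2-SVP in the gas phase that comes to -10.9 kcal/mol. Set beside the starting level, going from B3LYP-D3(BJ)/def2-SVP to M06-2X/def2-TZVP//B3LYP-D3(BJ)/def2-SVP, in electronic energy in the gas phase, raises the barrier, counted from the reactant at its lowest located minimum, by 2.7 kcal/mol.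

At the last level, the ring opening has a barrier in electronic energy above the reactant at its lowest located minimum at PBE0-D3(BJ)/def2-TZVP//B3LYP-D3(BJ)/def2-SVP in the gas phase that comes to 20.5 kcal/mol. The two sides come out with a reaction energy in electronic energy between the separate, relaxed molecules of the two sides at PBE0-D3(BJ)/def2-TZVP//B3LYP-D3(BJ)/def2-SVP in the gas phase that comes to -8.4 kcal/mol. Finally, going from B3LYP-D3(BJ)/def2-SVP to PBE0-D3(BJ)/def2-TZVP//B3LYP-D3(BJ)/def2-SVP, in electronic energy in the gas phase, raises the barrier, counted from the reactant at its lowest located minimum, by 1.3 kcal/mol.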